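`CS[C:3]1=[CH:5][C@H:8]2[C:10](C(F)(F)F)=[CH:1][C@@H:2]1[C:11](=O)[O:6]2`

The bonds you have to find are C2-C11 and C8-O6, the two that break in `CS[C:3]1=[CH:5][C@H:8]2[C:10](C(F)(F)F)=[CH:1][C@@H:2]1[C:11](=O)[O:6]2>>O=[C:11]=[O:6].CS[c:3]1[cH:2][cH:1][c:10](C(F)(F)F)[cH:8][cH:5]1`. As drawn, from left to right, this step is a retro-Diels-Alder loss of carbon dioxide from the bicyclic adduct of a 2-pyrone and an alkyne.

What do you have on the left? The reactant `CS[C:3]1=[CH:5][C@@H:8]2[O:6][C:11](=O)[C@H:2]1[CH:1]=[C:10]2C(F)(F)F` is one bicyclic molecule with two bridgehead carbons, C2 and C8, each carrying one hydrogen. Three bridges of two atoms run between them: C3 and C5, joined by a double bond; C1 and C10, joined by a double bond; and the lactone bridge of C11 and O6, where C11 is the carbonyl carbon bonded to C2 and O6 is the ring oxygen bonded to C8. What sits on the alkene carbons? C3 carries a methylthio group and stands next to C2; C10 carries a trifluoromethyl group and stands next to C8; C5 and C1 each carry one hydrogen. And on the right? Two molecules: carbon dioxide `O=[C:11]=[O:6]`, built from C11, O6 and the carbonyl oxygen, and the arene `CS[c:3]1[cH:2][cH:1][c:10](C(F)(F)F)[cH:8][cH:5]1`, a benzene ring of C3, C2, C1, C10, C8 and C5 with its methylthio group at C3 para to its trifluoromethyl group at C10. Which bonds are made? None between atoms that were unbonded, and O6-C11 rises to a double bond. C2-C1, C2-C3, C10-C8 and C8-C5 are single on the left and ring bonds of the benzene on the right. C1-C10 and C3-C5 are double on the left and ring bonds of the benzene on the right.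

A solvent model enters by single points alone, on the geometries optimised in the gas phase; barriers are told in electronic energy, at B3LYP-D3(BJ)/def2-SVP; each barrier stands above the reactant at its lowest located minimum. In the gas phase this step's barrier is 12.4 kcal/mol; in a conductor-like polarizable continuum model of acetonitrile it is 11.2 kcal/mol: a change of -1.2 kcal/mol. Across the 367 steps counted in this class, the shifts centre on a median of -1.0 kcal/mol, with eight of ten inside -1.8 kcal/mol to -0.2 kcal/mol; this step, itself counted, lies within that span. If a further step of this class is in question, the estimate of the barrier in the conductor-like model of acetonitrile is the value in the gas phase less 1.0 kcal/mol; that estimate has a margin of 0.8 kcal/mol (so far does the span reach from its median); the margin takes up the spread of the shift: how near a continuum model comes to a real solvent is another matter; more than half of the median shift is margin here (0.8 kcal/mol of 1.0 kcal/mol): the direction carries to a further step, the size much less so. Worked through for this step, 12.4 kcal/mol less 1.0 kcal/mol equals 11.4 kcal/mol; the barrier computed in the conductor-like model of acetonitrile is 11.2 kcal/mol, so that 0.2 kcal/mol lies between the two, inside the margin; the barrier in the gas phase, left as it is, lies 1.2 kcal/mol from the value computed in the conductor-like model of acetonitrile.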